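The reactant `O=C1CC=C(O)O1` is a five-membered ring. In the labelled form `O=[C:1]1C[CH:7]=[C:6](O)[O:8]1`, the ring oxygen O8 joins two carbons: C1, which carries a carbonyl oxygen outside the ring, and C6, which carries a hydroxyl group. C6 is double-bonded to C7, and a methylene group links C7 to C1.

What has to change to reach `O=[C:1]1C[CH:7]1[C:6](O)=[O:8]`? C1-O8 breaks, so the five-membered ring opens at its oxygen. C1-C7 forms, and C1, the methylene carbon and C7 become a three-membered ring that keeps the carbonyl group at C1. C6-C7 drops to a single bond and C6-O8 rises to a double bond. C6, with its hydroxyl group and O8, now stands outside the ring as a carboxylic acid group on C7.

Which atoms take part at the saddle point? They are C1, C7, C6 and O8, and there the reacting atoms form a ring of four atoms. In effect C1 passes from O8 to C7 across the C6 bridge.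

Where do the structures come from? The saddle point and the minima on both sides of it were optimised at B3LYP-D3(BJ)/def2-SVP in the gas phase. Every other level is a single point on those geometries.

Before any height is named, the convention: energies are given in electronic energy at B3LYP-D3(BJ)/def2-SVP in the gas phase, unless something else is named, and a barrier is counted from the minimum at the reactant end of the path.

How high is the barrier at the geometry's own level, and what do the other three levels give for it? Taking the levels one after another, on the geometries optimised at B3LYP-D3(BJ)/def2-SVP, the saddle point's and those of the minima on both sides, the barrier in electronic energy above the minimum at the reactant end of the path in the gas phase comes to 39.4 kcal/mol at B3LYP-D3(BJ)/def2-SVP, 39.6 kcal/mol at B3LYP/def2-SVP, 41.9 kcal/mol at M06-2X/def2-TZVP and 40.4 kcal/mol at ωB97M-V/def2-TZVP.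

What does each level give for the energy between the two minima? At the geometry's own level the step has a reaction energy in electronic energy between the minima at the two ends of the path at B3LYP-D3(BJ)/def2-SVP in the gas phase that comes to 18.9 kcal/mol. With the dispersion term left out, the calculation finds a reaction energy in electronic energy between the minima at the two ends of the path at B3LYP/def2-SVP//B3LYP-D3(BJ)/def2-SVP in the gas phase that comes to 18.6 kcal/mol. Next comes a reaction energy in electronic energy between the minima at the two ends of the path at M06-2X/def2-TZVP//B3LYP-D3(BJ)/def2-SVP in the gas phase that comes to 20.0 kcal/mol. The fourth level yields a reaction energy in electronic energy between the minima at the two ends of the path at ωB97M-V/def2-TZVP//B3LYP-D3(BJ)/def2-SVP in the gas phase that comes to 20.3 kcal/mol.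

What is the dispersion term's part in the barrier? Here, at B3LYP-D3(BJ)/def2-SVP, in electronic energy, the D3(BJ) dispersion term moves the barrier, counted from the minimum at the reactant end of the path, by 0.2 kcal/mol, which counts as about the same.

And how does the third level stand against the level of the geometries? For this saddle point, set against B3LYP-D3(BJ)/def2-SVP, M06-2X/def2-TZVP//B3LYP-D3(BJ)/def2-SVP raises the barrier, counted from the minimum at the reactant end of the path, by 2.5 kcal/mol, both in electronic energy in the gas phase.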